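The bromo member of this pair starts from `CC[N-]/[N+](C)=N/C` and `C#CBr`, drawn with labels as `CC[N-:5]/[N+:6](C)=[N:1]/C.Br[C:9]#[CH:3]>>CC[N:5]1[N:6](C)[N:1](C)[C:9](Br)=[CH:3]1`. Its three nitrogens carry an ethyl group on N5, which bears the formal negative charge, a methyl group on N6, which bears the formal positive charge, and a methyl group on N1. C9 of the alkyne carries bromine, and C3 carries hydrogen. The trifluoromethyl member starts from the same nitrogen compound and `[CH:3]#[C:9]C(F)(F)F`, with a trifluoromethyl group on C9 in place of the bromine. Nothing else differs between the two. Two bonds form in each member, N1-C9 and N5-C3, and they close a ring of five atoms. The varied group sits directly on an atom that gains a bond, and C3, the other alkyne carbon, is its neighbour.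

The forecaster pictured the three-nitrogen dipole as electron-rich and expected its highest occupied orbital to interact with the empty pi orbital of the alkyne. Anything that lowered that accepting orbital should lower the barrier. The trifluoromethyl group should do this well as a strong inductive acceptor on the alkyne carbon. Bromine should do it less well, since its lone pairs would push some density back into the pi system. The forecaster expected the trifluoromethyl member to have the lower barrier. Both groups should withdraw in the same direction, which would keep the gap between the two barriers small.

The level is ωB97M-V/def2-TZVP//B3LYP-D3(BJ)/def2-SVP in the gas phase and the energies are given in electronic energy, unless something else is named; a barrier is counted from the separated molecules. On the ranking of the members, the blind forecast that the trifluoromethyl member would have the lower barrier holds: the barrier in electronic energy above the separated molecules at ωB97M-V/def2-TZVP//B3LYP-D3(BJ)/def2-SVP in the gas phase for the bromo member, 24.2 kcal/mol, is higher than that for the trifluoromethyl member, 19.2 kcal/mol. The blind forecast of 2.0 kcal/mol for the gap by which the trifluoromethyl member would lie below the other, both barriers taken in electronic energy above the separated molecules at ωB97M-V/def2-TZVP//B3LYP-D3(BJ)/def2-SVP in the gas phase, came out 3.0 kcal/mol too small. In the calculation, the barrier in electronic energy above the separated molecules at ωB97M-V/def2-TZVP//B3LYP-D3(BJ)/def2-SVP in the gas phase of the bromo member lies 5.0 kcal/mol above that of the trifluoromethyl member.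

By bond order is meant the Wiberg bond order in the IAO basis, at B3LYP-D3(BJ)/def2-SVP. At C9, the carbon that bears the varied group, N1-C9 at the transition state of the trifluoromethyl member, 2.32 Å, is longer than that bond at the transition state of the bromo member, 2.28 Å. At the neighbouring C3, N5-C3 at the transition state of the bromo member, 2.17 Å, is longer than that bond at the transition state of the trifluoromethyl member, 2.08 Å. Within the bromo member, N5-C3 at the transition state of the bromo member, 2.17 Å, is shorter than N1-C9, 2.28 Å, and N5-C3 and N1-C9 are about equally far along at the transition state of the bromo member. Within the trifluoromethyl member, N1-C9 at the transition state of the trifluoromethyl member, 2.32 Å, is longer than N5-C3, 2.08 Å. The two members are about the same in the share of its change in bond order that N1-C9 has made and the share of its change in bond order that N5-C3 has made, all at the transition state. The transition state is early in both members. For the ring products, the reaction energy in electronic energy between the separate, relaxed molecules of the two sides at ωB97M-V/def2-TZVP//B3LYP-D3(BJ)/def2-SVP in the gas phase for the trifluoromethyl member, -60.3 kcal/mol, and that for the bromo member, -59.7 kcal/mol, are about the same. Does the barrier go along with a forming distance at the transition state? In this pair the lower barrier in electronic energy above the separated molecules at ωB97M-V/def2-TZVP//B3LYP-D3(BJ)/def2-SVP in the gas phase goes with the shorter N5-C3 distance at the transition state.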